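Student: Which bonds change in this step, `N1CCN(c2c([c:6]cnc2)N(C(c2nc(-c3cc4CCOc4cc3)sc2)=O)C[CH:3]=[CH2:4])CC1>>c1(C(N2C[CH:3][CH2:4][c:6]3c2c(cnc3)N2CCNCC2)=O)csc(-c2ccc3OCCc3c2)n1`, and how far have they changed at the transition state?

Tutor: Take the labels in turn. C4-C6 is the one bond drawn as forming, and no bond is drawn as breaking. C4 is the terminal methylene carbon of the allyl group, double-bonded to C3, and C4-C3 drops to a single bond in the product. C6 is the pyridine ring carbon that carries the unpaired electron in the reactant. Its ring neighbour bears the amide nitrogen, and the next ring carbon bears the piperazine ring. That nitrogen also carries the allyl group and the carbonyl group. In the product, C3 carries the unpaired electron. The drawing shows a closure of a six-membered ring by an aryl radical at an allyl group.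

How far apart are C4 and C6 at the saddle point, and what has become of C4-C3 there? The computed structure shows C4-C6 of length 2.34 Å at the transition state, beside C4-C3 measuring 1.34 Å at the transition state. For comparison, the reactant has a C4-C3 separation of 1.32 Å at the reactant end of the path and the product C4-C3 measuring 1.49 Å at the product end. The new bond shows C4-C6 at 1.51 Å in the path's last minimum.

For the energies, the measure is gas-phase electronic energy, from the minimum on the reactant side. The source of structures and energies is the neural network potential OrbMol v2. How high is the climb to the transition state? The step has a barrier of 4.5 kcal/mol. And where does the step finish? It comes with a reaction energy that comes to -40.3 kcal/mol from start to end of the path. The path started from a single starting conformer. The potential imitates ωB97M-V in def2-TZVPD.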